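`O[CH:5]=[CH2:1].C[C:9](N)=[O:3]`

The ring in which the bonds change has four atoms at the saddle point: C9, C1, C5 and O3, taken in that order round it. It arises between the two molecules `[CH2:1]=[CH:5]O` and `C[C:9](N)=[O:3]`, and the drawn structures say what has to happen. In `[CH2:1]=[CH:5]O` the double bond joins C5, which bears the hydroxyl group, to the methylene end C1; in `C[C:9](N)=[O:3]` the double bond joins C9, which bears the methyl and amino groups, to O3. C9-C1 forms and O3-C5 forms. C5-C1 drops to a single bond, and C9-O3 drops to a single bond. The product `C[C@:9]1(N)[CH2:1][C@H:5](O)[O:3]1` holds C9, C1, C5 and O3 in its ring, with the hydroxyl group on C5 and the methyl and amino groups on C9.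

The saddle point and the minima on both sides were optimised at B3LYP-D3(BJ)/def2-SVP in gas phase; every other level in this discussion is a single point on those geometries. The case raises two questions, and they concern this one saddle point alone. How far does the barrier of this step differ from level to level, and in which direction? What value does it take at each level?

Throughout, barriers are counted from the separated molecules; unless something else is named they are given in electronic energy, in the gas phase, at B3LYP-D3(BJ)/def2-SVP. Consider the shifts one level at a time, beginning with the level whose name carries the same basis set. Set against B3LYP-D3(BJ)/def2-SVP, B3LYP/def2-SVP//B3LYP-D3(BJ)/def2-SVP raises the barrier, counted from the separated molecules, by 5.3 kcal/mol, both in electronic energy in the gas phase. The remaining level has another functional and another basis set in its name. Set against B3LYP-D3(BJ)/def2-SVP, ωB97M-V/def2-TZVP//B3LYP-D3(BJ)/def2-SVP raises the barrier, counted from the separated molecules, by 2.2 kcal/mol, both in electronic energy in the gas phase.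

That leaves the barriers themselves, taken in the same order. Keeping the structures of the saddle point and of the minima on both sides as B3LYP-D3(BJ)/def2-SVP gave them, the barrier in electronic energy above the separated molecules in the gas phase is 49.9 kcal/mol at B3LYP-D3(BJ)/def2-SVP, 55.2 kcal/mol at B3LYP/def2-SVP and 52.1 kcal/mol at ωB97M-V/def2-TZVP.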